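Let us put on the board what the forecaster could see, and what not. It had the two drawn structures, the list of bonds that change, the method and the medium. It had no energy, no length and no bond order from the calculation.

The reactant is `C[CH2:7]/[C:5](=[CH:6]\C(=O)O)[NH2:2]`. C5 carries the amino nitrogen N2 and the methylene carbon C7 of an ethyl group, and it is drawn with a double bond to C6. C6 carries a hydrogen and the carboxylic acid group. The product is `C[CH2:7][CH:6](C(=O)O)[C-:5]=[NH2+:2]`. Here C7 is attached to C6, and C5 keeps only two neighbours, C6 and N2, with a formal negative charge on C5 and a formal positive charge on N2. Reading the two drawings side by side, C7-C6 forms and C7-C5 breaks. The ethyl group moves from one carbon to its neighbour, and C5, C6 and C7 make up a ring of three atoms at the saddle point, with the bond to N2 outside that ring.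

Now the forecast. The forecaster reasoned that the amino group and the acid group on the double bond should stabilise the reactant. It reasoned that the product, a carbon with two neighbours, should lie high in energy even with the help of the nitrogen lone pair. The forecaster argued that the reverse migration should need almost no barrier, so that the forward barrier should stay close to the energy difference between the two ends. From that it expected a transition state that is late. The forecaster pictured C7 bridging C5 and C6, partly bonded to both. It expected the forming bond to be the shorter of the two, and it expected the breaking bond to be longer without being cut through.

We turn to the geometry, and we take the forming bond to begin with. In the optimised saddle point we find C7-C6 measuring 2.06 Å at the transition state, and the same bond ends as C7-C6 measuring 1.54 Å at the product end of the path. The blind forecast of 1.95 Å for C7-C6 at the transition state came out 0.11 Å too short, which counts as a hit.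

The other side of the bridge is the bond that the ethyl group gives up. It starts as C7-C5 measuring 1.51 Å at the reactant end of the path, and the saddle point has C7-C5 measuring 1.96 Å at the transition state. For this distance, the forecast of 2.05 Å for C7-C5 came out 0.09 Å too long, which counts as a hit. The guess that the forming bond would be the shorter of the two does not hold, though: at the saddle point it is the longer.

How far have the two bonds come? We need a convention here: charges are IAO charges and bond orders are Wiberg bond orders in the IAO basis, at B3LYP-D3(BJ)/def2-SVP. By that count, C7-C6 stands at 45% of its change in bond order at the transition state, and C7-C5 stands at 56% of its change in bond order. Over the pair, the two forming and breaking bonds have made 51% of their change in bond order on average. The bonds around the bridge show a C5-N2 bond order of 1.35 and a C5-C6 bond order of 1.39. On the position along the path, the blind forecast that the transition state would be late does not hold: this is a central transition state.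

What remains on the board is the height of the climb. One convention for the energies: unless something else is named, an energy here is an electronic energy at ωB97M-V/def2-TZVP on geometries from B3LYP-D3(BJ)/def2-SVP in the gas phase, and a barrier is counted from the minimum at the reactant end of the path. The two ends of the path are separated by a 39.9 kcal/mol reaction energy in electronic energy between the minima at the two ends of the path at ωB97M-V/def2-TZVP//B3LYP-D3(BJ)/def2-SVP in the gas phase. Across the three functionals, on the geometries optimised at B3LYP-D3(BJ)/def2-SVP, the saddle point's and those of the minima on both sides, the barrier in electronic energy above the minimum at the reactant end of the path in the gas phase comes to 86.9 kcal/mol at B3LYP-D3(BJ)/def2-SVP, 86.6 kcal/mol at M06-2X/def2-TZVP and 85.5 kcal/mol at ωB97M-V/def2-TZVP. The blind forecast of 60.0 kcal/mol for the barrier in electronic energy above the minimum at the reactant end of the path at ωB97M-V/def2-TZVP//B3LYP-D3(BJ)/def2-SVP in the gas phase came out 25.5 kcal/mol too low. At this level the barrier lies far above the reaction energy, so the guess that the reverse migration would need almost no barrier does not hold.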